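`C[C:2](C)=[S+:8][O-:5].CC[C:9](C(=O)OC)=[CH2:7]`

How high is the barrier of this step, and which of the numbers quoted for it is the barrier?

Start with the drawn structures. C2 carries two methyl groups and is doubly bonded to S8, which bears a formal positive charge and holds O5 with its formal negative charge. In the other molecule, C9 carries an ethyl group and a methyl ester group and is doubly bonded to the methylene end C7. The step as drawn is `C[C:2](C)=[S+:8][O-:5].CC[C:9](C(=O)OC)=[CH2:7]>>CC[C@@:9]1(C(=O)OC)[O:5][S:8][C:2](C)(C)[CH2:7]1`. The step drawn here, read from left to right, is a 1,3-dipolar cycloaddition of a sulfine (a thiocarbonyl oxide) to an alkene. C2-C7 forms and O5-C9 forms, while C2-S8 and C7-C9 each drop to a single bond. The product as drawn holds a five-membered ring.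

Before any calculation, a forecaster looked at these structures. The forecaster reasoned that each new bond involves a substituted centre, which should push the barrier upward. It reasoned that the alkene would be only modestly activated. It thought that the sulfine would be a sluggish partner because bending the oxygen at sulfur would cost energy. For the whole step, the forecaster reasoned that two sigma bonds replacing two pi bonds should release a great deal of energy. It expected the weak sulfur-oxygen ring bond, the two fully substituted ring carbons and the lost ester conjugation to pull back. It expected the step to be downhill on balance.

Now to the calculation. Note the convention first: what follows is electronic energy at ωB97M-V/def2-TZVP on geometries from B3LYP-D3(BJ)/def2-SVP in the gas phase wherever nothing else is named, with each barrier counted from the separated molecules. The saddle point stands at a barrier in electronic energy above the separated molecules at ωB97M-V/def2-TZVP//B3LYP-D3(BJ)/def2-SVP in the gas phase that comes to 16.8 kcal/mol. The blind forecast of 21.0 kcal/mol for the barrier in electronic energy above the separated molecules at ωB97M-V/def2-TZVP//B3LYP-D3(BJ)/def2-SVP in the gas phase was 4.2 kcal/mol too high.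

That is one kind of energy among several, so let us walk through them. The next kind brings a barrier in electronic energy with zero-point energy above the separated molecules at ωB97M-V/def2-TZVP//B3LYP-D3(BJ)/def2-SVP in the gas phase that comes to 18.3 kcal/mol. Enthalpy comes after that, with a barrier in enthalpy above the separated molecules at ωB97M-V/def2-TZVP//B3LYP-D3(BJ)/def2-SVP in the gas phase that comes to 17.5 kcal/mol. Moving on, the calculation has a barrier in free energy (harmonic, 1 atm) above the separated molecules at ωB97M-V/def2-TZVP//B3LYP-D3(BJ)/def2-SVP in the gas phase that comes to 32.4 kcal/mol. Treating the low modes after Grimme gives a barrier in free energy (low modes after Grimme, 1 atm) above the separated molecules at ωB97M-V/def2-TZVP//B3LYP-D3(BJ)/def2-SVP in the gas phase that comes to 32.6 kcal/mol.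

One choice remains. A standard state names the reference pressure or concentration to which a free energy refers, and for dissolved species it is a fixed molar concentration. The harmonic treatment on that footing shows a barrier in free energy (harmonic, 1 M) above the separated molecules at ωB97M-V/def2-TZVP//B3LYP-D3(BJ)/def2-SVP in the gas phase that comes to 30.5 kcal/mol. The treatment after Grimme shows a barrier in free energy (low modes after Grimme, 1 M) above the separated molecules at ωB97M-V/def2-TZVP//B3LYP-D3(BJ)/def2-SVP in the gas phase that comes to 30.7 kcal/mol.

So far every count began at one place. There is a second place to begin. From it the calculation reports a barrier in electronic energy above the complex of the two partners at ωB97M-V/def2-TZVP//B3LYP-D3(BJ)/def2-SVP in the gas phase that comes to 23.3 kcal/mol. The same zero carries a barrier in free energy (low modes after Grimme, 1 M) above the complex of the two partners at ωB97M-V/def2-TZVP//B3LYP-D3(BJ)/def2-SVP in the gas phase that comes to 25.5 kcal/mol.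

The distance between the two zeros deserves one more look. Counted from the complex of the two partners the barrier in electronic energy at B3LYP-D3(BJ)/def2-SVP in the gas phase is 9.8 kcal/mol higher than counted from the separated molecules. One caution: in a basis of this size each partner borrows the other's basis functions once the two are close, which lowers the complex and the transition state by a few kcal/mol against the separated molecules (basis-set superposition).

That leaves the question of where the step leads. The step ends with a -32.2 kcal/mol reaction energy in electronic energy between the separate, relaxed molecules of the two sides at ωB97M-V/def2-TZVP//B3LYP-D3(BJ)/def2-SVP in the gas phase. The blind forecast of -18.0 kcal/mol for the reaction energy in electronic energy between the separate, relaxed molecules of the two sides at ωB97M-V/def2-TZVP//B3LYP-D3(BJ)/def2-SVP in the gas phase was 14.2 kcal/mol too high. The path closes with a -25.7 kcal/mol reaction energy in electronic energy between the minima at the two ends of the path at ωB97M-V/def2-TZVP//B3LYP-D3(BJ)/def2-SVP in the gas phase. The same path also shows a -28.6 kcal/mol reaction energy in electronic energy between the minima at the two ends of the path at B3LYP-D3(BJ)/def2-SVP in the gas phase.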